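The alkyne `CC(C)(OC(F)(F)F)[C:7]#[CH:5]` and the sulfenic acid `C[S:1][OH:6]` can combine in two ways. Both ways use the same atoms of the acid: O6-H6 breaks, H6 passes to one carbon of the triple bond, and S1 joins the other carbon. The two ways differ in which carbon takes which atom. C7 is bonded to a carbon that holds two methyl groups and a trifluoromethoxy group, while C5 is the terminal carbon and carries a hydrogen of its own.

On one path, `CC(C)(OC(F)(F)F)[C:7]#[CH:5].C[S:1][OH:6]>>CC(C)(OC(F)(F)F)/[CH:7]=[CH:5]/[S@:1](C)=[O:6]`, C5-S1 forms and C7-H6 forms, and sulfur ends on the terminal carbon. On the other, `CC(C)(OC(F)(F)F)[C:7]#[CH:5].C[S:1][OH:6]>>CC(C)(OC(F)(F)F)[C:7](=[CH2:5])[S@@:1](C)=[O:6]`, C7-S1 forms and C5-H6 forms, and sulfur ends on the substituted carbon, with a methylene end at C5. In each product the two carbons are drawn with a double bond between them, and the oxygen remains on sulfur, now with no hydrogen and with S1-O6 drawn as a double bond.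

Three things are open. How far have the new bonds to sulfur and to hydrogen come at each transition state? How high does each barrier stand above the shared starting molecules? And what, atom by atom, distinguishes one transition state from the other?

Bond progress needs a definition: the bond orders are of Wiberg's kind, in the IAO basis and the charges are IAO charges, at B3LYP-D3(BJ)/def2-SVP. Across the pair, the transition state is early in both paths. Begin with the path that puts S1 on C5. Here C5-S1 has covered 50% of the way to its product bond order at the transition state of the sulfur at less substituted carbon path, and C7-H6 has covered 30% of the way to its product bond order. How do the three drawn bonds stand against one another on this path? C5-S1 is further along than C7-H6 at the transition state of the sulfur at less substituted carbon path, and C5-S1 is further along than O6-H6 at the transition state of the sulfur at less substituted carbon path. For the hydrogen in transit, at the transition state of the sulfur at less substituted carbon path, O6-H6 and C7-H6 are about equally far along.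

Now the path that puts S1 on C7. Here C7-S1 has covered 47% of the way to its product bond order at the transition state of the sulfur at more substituted carbon path, and C5-H6 has covered 32% of the way to its product bond order. The same question applies to this saddle point: at the transition state of the sulfur at more substituted carbon path, C5-H6 is less advanced than C7-S1. For its hydrogen in transit, at the transition state of the sulfur at more substituted carbon path, O6-H6 and C5-H6 are about equally far along.

What does it take to reach these two structures from the common zero? Unless the sentence names something else, read every energy as electronic energy at ωB97M-V/def2-TZVP on geometries from B3LYP-D3(BJ)/def2-SVP in the gas phase and every barrier as measured from the separated molecules. With both paths on that footing, from the sulfur at more substituted carbon path to the sulfur at less substituted carbon path the barrier in electronic energy above the separated molecules at ωB97M-V/def2-TZVP//B3LYP-D3(BJ)/def2-SVP in the gas phase goes up by 2.3 kcal/mol, from 8.7 kcal/mol to 11.0 kcal/mol. The sulfur at more substituted carbon path is favoured over the sulfur at less substituted carbon path, of the paths computed. The products can be set beside the barriers as well: the reaction energy in electronic energy between the separate, relaxed molecules of the two sides at ωB97M-V/def2-TZVP//B3LYP-D3(BJ)/def2-SVP in the gas phase on the sulfur at more substituted carbon path, -32.4 kcal/mol, is higher than that on the sulfur at less substituted carbon path, -34.1 kcal/mol.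

What then separates the two transition states? At the oxygen end of the hydrogen's move, the two paths are about the same in the share of its change in bond order that O6-H6 has made, the charge on O6 and the charge on H6, all at the transition state. The two carbons and sulfur remain to be compared. With S1 joining C7, the calculation shows -0.35 e on C5 at the transition state of the sulfur at more substituted carbon path, -0.06 e on C7 and 0.63 e on S1. With S1 joining C5, the optimised structure has -0.21 e on C5 at the transition state of the sulfur at less substituted carbon path, -0.21 e on C7 and 0.65 e on S1. A second pair of barriers stands beside the ones already given: the barrier in electronic energy above the separated molecules at B3LYP-D3(BJ)/def2-SVP in the gas phase on the sulfur at less substituted carbon path, 5.4 kcal/mol, is higher than that on the sulfur at more substituted carbon path, 1.9 kcal/mol.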